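`O=[C:7]=[C:2](F)F.CCOC(=O)[C:1]#[C:6]C(F)(F)F`

Two fluorines sit on C2 of the ketene `O=[C:7]=[C:2](F)F`, and the carbon next to them, C7, carries the oxygen. In `CCOC(=O)[C:1]#[C:6]C(F)(F)F` the ester group stands on C1 and the trifluoromethyl group on C6. The reaction joins the two molecules: `O=[C:7]=[C:2](F)F.CCOC(=O)[C:1]#[C:6]C(F)(F)F>>CCOC(=O)[C:1]1=[C:6](C(F)(F)F)[C:7](=O)[C:2]1(F)F`. As drawn, from left to right, this step is a [2+2] cycloaddition of a ketene with an alkyne to a cyclobutenone.

C2-C1 and C7-C6 are the two new bonds. C2-C7 drops to a single bond, and C6-C1, triple in the starting molecule, stands double in the product. The product holds a four-membered ring. How high is the saddle point between these two ends, and how many numbers can carry the name of the barrier?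

Any height needs a convention: unless something else is named, barriers are counted from the separated molecules and given in electronic energy, in the gas phase, at ωB97M-V/def2-TZVP//B3LYP-D3(BJ)/def2-SVP. On this footing the calculation puts the saddle point at a barrier of 11.6 kcal/mol at ωB97M-V/def2-TZVP//B3LYP-D3(BJ)/def2-SVP in the gas phase, in electronic energy, above the separated molecules.

What happens once the vibrations enter? The next kind of energy brings a barrier of 11.7 kcal/mol at ωB97M-V/def2-TZVP//B3LYP-D3(BJ)/def2-SVP in the gas phase, in electronic energy with zero-point energy, above the separated molecules. Enthalpy comes out with a barrier of 11.5 kcal/mol at ωB97M-V/def2-TZVP//B3LYP-D3(BJ)/def2-SVP in the gas phase, in enthalpy, above the separated molecules. The free energy is the next question, and here the saddle point stands at a barrier of 23.6 kcal/mol at ωB97M-V/def2-TZVP//B3LYP-D3(BJ)/def2-SVP in the gas phase, in free energy (harmonic, 1 atm), above the separated molecules. A different treatment of the vibrations brings a barrier of 25.0 kcal/mol at ωB97M-V/def2-TZVP//B3LYP-D3(BJ)/def2-SVP in the gas phase, in free energy (low modes after Grimme, 1 atm), above the separated molecules.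

What does the choice of standard state do? The standard state of a free energy is the reference concentration or pressure that every species is taken to have, and for dissolved species that reference is a fixed concentration. Another choice of this reference gives a barrier of 21.8 kcal/mol at ωB97M-V/def2-TZVP//B3LYP-D3(BJ)/def2-SVP in the gas phase, in free energy (harmonic, 1 M), above the separated molecules. Paired with the second treatment of the vibrations, it gives a barrier of 23.2 kcal/mol at ωB97M-V/def2-TZVP//B3LYP-D3(BJ)/def2-SVP in the gas phase, in free energy (low modes after Grimme, 1 M), above the separated molecules.

From where is the barrier counted? The two molecules can first form a complex, the minimum at the reactant end of the path, and the count can begin there. That start gives a barrier of 15.6 kcal/mol at ωB97M-V/def2-TZVP//B3LYP-D3(BJ)/def2-SVP in the gas phase, in electronic energy, above the complex of the two partners. The free-energy count from the same minimum stands at a barrier of 19.2 kcal/mol at ωB97M-V/def2-TZVP//B3LYP-D3(BJ)/def2-SVP in the gas phase, in free energy (harmonic, 1 atm), above the complex of the two partners. How far apart do the two zeros lie at the level of the geometries? Counted from the complex of the two partners the barrier in electronic energy at B3LYP-D3(BJ)/def2-SVP in the gas phase is 6.5 kcal/mol higher than counted from the separated molecules. One caution: in a basis of this size each partner borrows the other's basis functions once the two are close, which lowers the complex and the transition state by a few kcal/mol against the separated molecules (basis-set superposition).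

Where does the step lead? The step has a reaction energy of -69.8 kcal/mol at ωB97M-V/def2-TZVP//B3LYP-D3(BJ)/def2-SVP in the gas phase, in electronic energy, between the minima at the two ends of the path. The geometry level gives a reaction energy of -67.5 kcal/mol at B3LYP-D3(BJ)/def2-SVP in the gas phase, in electronic energy, between the minima at the two ends of the path.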